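I start with what is drawn. The dipole is `C/[N:4]=[N+:1](\C)[N-:7]C(=O)C(F)(F)F` and its partner is `[CH2:8]=[CH:6]C(=O)OC`. N7 carries the formal negative charge and a trifluoroacetyl group. N1 carries the formal positive charge and a methyl group. N4 carries a methyl group too. On the alkene, C6 bears the ester group and C8 is the methylene end. I write the whole step with its labels: `C/[N:4]=[N+:1](\C)[N-:7]C(=O)C(F)(F)F.COC(=O)[CH:6]=[CH2:8]>>COC(=O)[C@@H:6]1[N:4](C)[N:1](C)[N:7](C(=O)C(F)(F)F)[CH2:8]1`. N4-C6 forms and N7-C8 forms. N4-N1 and C6-C8 drop to single bonds. The product has a ring of five atoms.

Now the one change. The ethyl member has the dipole `CC[N-:7]/[N+:1](C)=[N:4]/C`, with the same alkene. The ethyl group stands on N7 in place of the trifluoroacetyl group. I note that N7 is itself an atom that gains a bond. The change sits right on the reacting atoms.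

The forecaster reasoned that the ethyl group would leave the negative charge localized on N7. The forecaster reasoned that this would make N7 strongly nucleophilic toward C8. The forecaster thought the trifluoroacetyl carbonyl would pull that charge out onto oxygen. The trifluoromethyl group should withdraw further, and the forecaster judged that N7 would be damped. The ethyl member should therefore have the lower barrier, and the forecaster expected a definite gap in its favour.

What follows is electronic energy at ωB97M-V/def2-TZVP on geometries from B3LYP-D3(BJ)/def2-SVP in the gas phase wherever nothing else is named, with each barrier counted from the separated molecules. The members are compared by their endo transition states, and the exo ones are left out. The blind forecast that the ethyl member would have the lower barrier does not hold: the barrier in electronic energy above the separated molecules at ωB97M-V/def2-TZVP//B3LYP-D3(BJ)/def2-SVP in the gas phase for the ethyl member, 14.5 kcal/mol, is higher than that for the trifluoroacetyl member, 5.6 kcal/mol. As for the size of the gap, the blind forecast of 4.0 kcal/mol for the gap by which the ethyl member would lie below the other, both barriers taken in electronic energy above the separated molecules at ωB97M-V/def2-TZVP//B3LYP-D3(BJ)/def2-SVP in the gas phase, came out 12.9 kcal/mol too large. With the group on N7 exchanged, the barrier in electronic energy above the separated molecules at ωB97M-V/def2-TZVP//B3LYP-D3(BJ)/def2-SVP in the gas phase of the ethyl member lies 8.9 kcal/mol above that of the trifluoroacetyl member.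

I go inside the two transition states next. The charges are IAO charges and the bond orders are of Wiberg's kind, in the IAO basis, at B3LYP-D3(BJ)/def2-SVP. The transition state is early in both members. I begin at the changed atom, with N7-C8 and its partner bond N4-C6. N7-C8 is further along than N4-C6 at the transition state of the ethyl member. How evenly do the two forming bonds change? The synchronicity at the transition state of the trifluoroacetyl member, 0.78, is larger than that at the transition state of the ethyl member, 0.60. What of the mean progress and the charges at the two ends of N7-C8? The two members are about the same in the mean share of their change in bond order that the two forming bonds have made, the charge on N7 and the charge on C8, all at the transition state. I move to the alkene carbon that meets N4. C6 shows a charge of -0.22 e on C6 at the transition state of the trifluoroacetyl member, beside a charge of -0.24 e on C6 at the transition state of the ethyl member.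

I check where the step ends. The reaction energy in electronic energy between the separate, relaxed molecules of the two sides at ωB97M-V/def2-TZVP//B3LYP-D3(BJ)/def2-SVP in the gas phase for the trifluoroacetyl member, -44.1 kcal/mol, is lower than that for the ethyl member, -30.5 kcal/mol.

That leaves N4, the far end of the dipole. The charge on N4 at the transition state of the ethyl member, -0.19 e, is more negative than that at the transition state of the trifluoroacetyl member, -0.14 e. Does the charge on N4 go along with the barrier here?

In this pair the lower barrier in electronic energy above the separated molecules at ωB97M-V/def2-TZVP//B3LYP-D3(BJ)/def2-SVP in the gas phase goes with the less negative charge on N4 at the transition state.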